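The question is how far the barrier of this step differs from level to level.

Two bonds have to be made in `C[C:4](=[CH2:7])[C:6](F)=[CH2:9].COCC[CH:1]=[O:3]>>COCC[C@@H:1]1[CH2:7][C:4](C)=[C:6](F)[CH2:9][O:3]1`: C7-C1 and C9-O3. No bond has to break entirely. C1-O3, C7-C4 and C6-C9 each drop to a single bond, and C4-C6 rises to a double bond. C1 is the aldehyde carbon and O3 its oxygen, and C7 and C9 are the two methylene ends of the diene. C4 carries the methyl group and C6 carries the fluorine. The product as drawn holds a six-membered ring made of O3, C1, C7, C4, C6 and C9. As drawn, from left to right, this step is a hetero-Diels-Alder reaction of a diene with a heterodienophile.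

At the saddle point the reacting atoms form a ring of six atoms, and its shape is endo. That saddle point and the minima on both sides were optimised at B3LYP-D3(BJ)/def2-SVP. Every other level is a single point on those geometries. What does going to each of these levels do to the barrier? How high is the barrier at each one? And what is the energy of the whole step?

For the energies, unless something else is named, an energy here is an electronic energy at B3LYP-D3(BJ)/def2-SVP in the gas phase and a barrier is counted from the separated molecules.

Two of the other levels share one functional and differ in basis set. From B3LYP-D3(BJ)/def2-SVP to M06-2X/6-31G(d)//B3LYP-D3(BJ)/def2-SVP the barrier, counted from the separated molecules, rises by 2.6 kcal/mol; both barriers are in electronic energy in the gas phase. From B3LYP-D3(BJ)/def2-SVP to M06-2X/def2-TZVP//B3LYP-D3(BJ)/def2-SVP the barrier, counted from the separated molecules, rises by 6.0 kcal/mol; both barriers are in electronic energy in the gas phase. The remaining two levels use other functionals. From B3LYP-D3(BJ)/def2-SVP to ωB97M-V/def2-TZVP//B3LYP-D3(BJ)/def2-SVP the barrier, counted from the separated molecules, rises by 5.5 kcal/mol; both barriers are in electronic energy in the gas phase. From B3LYP-D3(BJ)/def2-SVP to ωB97X-D/6-311+G(d,p)//B3LYP-D3(BJ)/def2-SVP the barrier, counted from the separated molecules, rises by 4.4 kcal/mol; both barriers are in electronic energy in the gas phase.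

Now for the heights themselves, in the same order of levels. Level after level on the same structures (the saddle point and the minima on both sides, from B3LYP-D3(BJ)/def2-SVP), the barrier in electronic energy above the separated molecules in the gas phase reads 23.9 kcal/mol at B3LYP-D3(BJ)/def2-SVP, 26.5 kcal/mol at M06-2X/6-31G(d), 29.9 kcal/mol at M06-2X/def2-TZVP, 29.4 kcal/mol at ωB97M-V/def2-TZVP and 28.3 kcal/mol at ωB97X-D/6-311+G(d,p).

The whole step, from the separate reactants to the product, remains. It comes to a reaction energy of -26.4 kcal/mol between the separate, relaxed molecules of the two sides, in electronic energy at B3LYP-D3(BJ)/def2-SVP in the gas phase. Next in the same order stand a reaction energy of -32.0 kcal/mol between the separate, relaxed molecules of the two sides, in electronic energy at M06-2X/6-31G(d)//B3LYP-D3(BJ)/def2-SVP in the gas phase and a reaction energy of -26.4 kcal/mol between the separate, relaxed molecules of the two sides, in electronic energy at M06-2X/def2-TZVP//B3LYP-D3(BJ)/def2-SVP in the gas phase. The last two entries are a reaction energy of -26.2 kcal/mol between the separate, relaxed molecules of the two sides, in electronic energy at ωB97M-V/def2-TZVP//B3LYP-D3(BJ)/def2-SVP in the gas phase and a reaction energy of -26.1 kcal/mol between the separate, relaxed molecules of the two sides, in electronic energy at ωB97X-D/6-311+G(d,p)//B3LYP-D3(BJ)/def2-SVP in the gas phase.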